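`CC(=O)[N-:5]/[N+:8](C)=[N:2]/C.Br[C:6]#[CH:3]>>CC(=O)[N:5]1[N:8](C)[N:2](C)[C:6](Br)=[CH:3]1`

`C/[N:2]=[N+:8](\C)[N-:5]C(=O)C(F)(F)F.Br[C:6]#[CH:3]>>C[N:2]1[N:8](C)[N:5](C(=O)C(F)(F)F)[CH:3]=[C:6]1Br`

The pair shown is made of two reactions of a single class: each time, from left to right as drawn, a 1,3-dipolar cycloaddition of an azimine to an alkyne.

One change separates the two structures: the acetyl member carries an acetyl group on N5, the trifluoroacetyl member a trifluoroacetyl group there. Left-hand side, each member: two molecules. One is an azimine, a chain of three nitrogens with N8 in the middle, N5 at one end and N2 at the other, drawn with a formal negative charge on N5 and a formal positive charge on N8. The other is an alkyne with bromine on C6 and hydrogen on C3. Right-hand side, each member: one neutral molecule, a ring of five atoms running N5, N8, N2, C6, C3. Same bond changes in both members. New bonds: N2-C6 and N5-C3. N2-N8 drops to a single bond. C6-C3, a triple bond on the left, is a double bond on the right. No link between two atoms is gone outright. Where the changed group sits: on N5 on each side, directly on an atom that takes a new bond. Its carbonyl carbon is the attachment point. The end that differs, methyl in the acetyl member and trifluoromethyl in the trifluoroacetyl member, stands on that carbonyl carbon, two bonds from N5.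

A reaction energy is, for both members, the difference between the separate, relaxed molecules of the two sides, left-hand side subtracted from right-hand side; the four numbers rest on the structures optimised in the gas phase; the level B3LYP-D3(BJ)/def2-SVP and electronic energy are common to the four reaction energies; lower means more negative or less positive, and a lower member is named only where the two differ by more than 1.0 kcal/mol. The reaction energies in the gas phase are -68.5 kcal/mol (the acetyl member) and -69.0 kcal/mol (the trifluoroacetyl member); the two differ by 0.5 kcal/mol: too close to call. In a conductor-like polarizable continuum model of acetonitrile the acetyl member shows a reaction energy of -63.4 kcal/mol, the trifluoroacetyl member one of -60.0 kcal/mol: a difference of 3.4 kcal/mol, and the acetyl member lies lower. The trifluoroacetyl member's reaction energy less the acetyl member's equals the energy of an exchange on paper, in which the trifluoroacetyl member's reaction runs forwards and the acetyl member's backwards. The shifts from the gas phase to the conductor-like model of acetonitrile are +5.1 kcal/mol (the acetyl member) and +9.0 kcal/mol (the trifluoroacetyl member); the difference between the two changes by 3.9 kcal/mol, from -0.5 kcal/mol to +3.4 kcal/mol. In this class, where 570 pairs of 377 reactions are counted, a reaction energy shifts by 6.7 kcal/mol in the median, a difference by 1.4 kcal/mol (sizes only); eight in ten differences change by 3.1 kcal/mol at most; a lower member can be named in the gas phase in 447 pairs: in the conductor-like model of acetonitrile the same member is lower in 399, the other in 4, and the call is too close in 44; the pairs counted for the class include this pair. Given a further pair from this class, take the difference in the conductor-like model of acetonitrile to be its value in the gas phase: within 3.1 kcal/mol of that value eight times out of ten; in 399 of the 447 ranked pairs the lower member stays the same; a difference changes by 1.4 kcal/mol in the median, a reaction energy on its own shifts by 6.7 kcal/mol: at least twice as much; the accuracy of the continuum model is not what these counts test. The rule, applied to this pair, misses by 3.9 kcal/mol, outside the 3.1 kcal/mol allowed; and a ranking is possible in the conductor-like model of acetonitrile (the acetyl member lower) but not in the gas phase.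

How often such an estimate holds was counted on some computed cases of the class; for further cases it may hold less often.

B3LYP-D3(BJ)/def2-SVP puts the gas-phase reaction energies too low: on the same geometries ωB97M-V/def2-TZVP gives -66.5 kcal/mol for the acetyl member and -66.3 kcal/mol for the trifluoroacetyl member.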